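Student: When this chlorinated ring meets the fluorinated aldehyde, what has to happen, and how much does the barrier depend on the level of theory?

Tutor: The bonds to make are in the reaction as drawn, `Cl[c:7]1o[cH:9][cH:8][cH:4]1.FC[CH:5]=[O:6]>>FC[C@H:5]1[C@@:7]2(Cl)O[C@H:9]([CH:8]=[CH:4]2)[O:6]1`: C7-C5 forms and C9-O6 forms. Read the labels with care. C7 is the ring carbon that carries the chlorine, and C9 is the ring carbon on the other side of the ring oxygen. C5 is the aldehyde carbon, which carries the fluoromethyl group, and O6 is its oxygen. C5-O6 drops to a single bond. In the ring, C7-C4 and C8-C9 each drop to a single bond, and C4-C8 rises to a double bond. The ring oxygen stays bonded to C7 and C9 and becomes a bridge in the product. The step drawn here, read from left to right, is a hetero-Diels-Alder reaction of a diene with a heterodienophile.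

The saddle point and the minima on both sides were optimised at B3LYP-D3(BJ)/def2-SVP. At that saddle point the reacting atoms form a ring of six atoms, and the shape is exo. The other two levels, B3LYP-D3(BJ)/def2-TZVP and M06-2X/def2-TZVP, are single points on those geometries.

Now for the energies. Energies are given in electronic energy at B3LYP-D3(BJ)/def2-SVP in the gas phase and a barrier is counted from the separated molecules, unless something else is named.

Keep the functional and change the basis set: what happens to the barrier? From B3LYP-D3(BJ)/def2-SVP to B3LYP-D3(BJ)/def2-TZVP//B3LYP-D3(BJ)/def2-SVP the barrier, counted from the separated molecules, rises by 4.3 kcal/mol; both barriers are in electronic energy in the gas phase. Now change both the functional and the basis set: what then? From B3LYP-D3(BJ)/def2-SVP to M06-2X/def2-TZVP//B3LYP-D3(BJ)/def2-SVP the barrier, counted from the separated molecules, rises by 3.4 kcal/mol; both barriers are in electronic energy in the gas phase.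

With the shifts in hand, we can turn to the barriers themselves. On the geometries optimised at B3LYP-D3(BJ)/def2-SVP, the saddle point's and those of the minima on both sides, the barrier in electronic energy above the separated molecules in the gas phase comes to 20.8 kcal/mol at B3LYP-D3(BJ)/def2-SVP, 25.1 kcal/mol at B3LYP-D3(BJ)/def2-TZVP and 24.2 kcal/mol at M06-2X/def2-TZVP.

You can put a similar question to the two ends of the step: how do the separate product and reactants stand to each other? The calculation gives a 1.0 kcal/mol reaction energy in electronic energy between the separate, relaxed molecules of the two sides at B3LYP-D3(BJ)/def2-SVP in the gas phase. Next stands a 6.3 kcal/mol reaction energy in electronic energy between the separate, relaxed molecules of the two sides at B3LYP-D3(BJ)/def2-TZVP//B3LYP-D3(BJ)/def2-SVP in the gas phase. The third value is a -1.1 kcal/mol reaction energy in electronic energy between the separate, relaxed molecules of the two sides at M06-2X/def2-TZVP//B3LYP-D3(BJ)/def2-SVP in the gas phase.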